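`C[c:1]1[n:5][n:8](-c2c(F)c(F)c(F)c(F)c2F)[c:3](=O)[o:4]1`

Two bonds have to break: C1-O4 and N8-C3. No new bond between separate atoms is drawn. I write the step down in full: `C[c:1]1[n:5][n:8](-c2c(F)c(F)c(F)c(F)c2F)[c:3](=O)[o:4]1>>C[C:1]#[N+:5][N-:8]c1c(F)c(F)c(F)c(F)c1F.O=[C:3]=[O:4]`.

As drawn, from left to right, this step is a loss of carbon dioxide from a 1,3,4-oxadiazol-2(3H)-one to a nitrile imine.

I read the left side atom by atom. The ring has five members: C1, N5, N8, C3 and O4. C1 carries the methyl group. N5 links C1 to N8. N8 carries the pentafluorophenyl ring, which has a fluorine on every carbon except the one bonded to N8. C3 carries an exocyclic oxygen, drawn as a carbonyl, and is bonded to both N8 and O4. O4 links C3 to C1.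

Now the right side. Two molecules stand there. One is carbon dioxide, made of C3, O4 and the exocyclic oxygen. The other keeps C1, N5 and N8 as an open chain. The methyl group stays on C1, and the pentafluorophenyl ring stays on N8. N5 has a formal positive charge and N8 a formal negative charge. On the left C3-O4 is a single bond, and on the right it is a double bond. On the left C1-N5 belongs to the ring, and on the right it is drawn as a triple bond. The ring has to open at two places, so the two breaking bonds give exactly these two molecules.

That settles the drawing. I turn to the calculation. The level is B3LYP-D3(BJ)/def2-SVP in the gas phase and the energies are given in electronic energy, unless something else is named; a barrier is counted from the minimum at the reactant end of the path. The bond orders are of Wiberg's kind, in the IAO basis.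

I look at C1-O4 and N8-C3 in the ring. At 1% of the stretch of the path in which the bonds change the electronic energy at B3LYP-D3(BJ)/def2-SVP in the gas phase is 7.4 kcal/mol above the minimum at the reactant end of the path, with C1-O4 at 1.46 Å (bond order 0.98), N8-C3 at 1.41 Å (1.06).

Where does the transition state lie? The transition state comes at 58% of the stretch of the path in which the bonds change.

How far have the bond changes come there? Judged by how far the bond changes have come, the transition state is late. The path has a single stage.

How high is the transition state? The calculation gives a barrier of 50.9 kcal/mol in electronic energy above the minimum at the reactant end of the path at B3LYP-D3(BJ)/def2-SVP in the gas phase. Beside it stands a barrier of 56.4 kcal/mol in electronic energy above the minimum at the reactant end of the path at ωB97M-V/def2-TZVP//B3LYP-D3(BJ)/def2-SVP in the gas phase.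

I go back to C1-O4 and N8-C3, now at the saddle point. At 58% of the stretch of the path in which the bonds change the electronic energy at B3LYP-D3(BJ)/def2-SVP in the gas phase is 50.9 kcal/mol above the minimum at the reactant end of the path, with C1-O4 at 2.28 Å (bond order 0.16), N8-C3 at 1.76 Å (0.51).

The point at 58% of that stretch is not the path's end: its energy stands 17.8 kcal/mol above the minimum at the product end of the path. The step has a reaction energy of 33.1 kcal/mol in electronic energy between the minima at the two ends of the path at B3LYP-D3(BJ)/def2-SVP in the gas phase.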